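`CC(=O)N(C)[CH2:4][C:7](=[O:6])[N-:5][Br:8]`

A: Start at C7. It carries the carbonyl oxygen O6, the methylene carbon C4 and the anionic nitrogen N5, and N5 bears Br8. C4 in turn sits on a nitrogen with a methyl group and an acetyl group.

B: Write the step down.

A: `CC(=O)N(C)[CH2:4][C:7](=[O:6])[N-:5][Br:8]>>CC(=O)N(C)[CH2:4][N:5]=[C:7]=[O:6].[Br-:8]`

A: As drawn, from left to right, this step is a Hofmann rearrangement of an N-haloamide anion to an isocyanate and a halide ion.

B: Which bonds change?

A: C4-N5 forms, while C4-C7 and N5-Br8 break. C7-N5 rises to a double bond. The negative charge sits on N5 as drawn on the left and on Br8 on the right.

B: What would one have anticipated for the climb, from the structures alone?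

A: The forecaster reasoned that the anionic nitrogen would push electrons into the weak N5-Br8 bond. It reasoned that C4 would fill the electron-poor nitrogen with its bonding pair.

B: Does the amide nitrogen next to C4 matter?

A: The forecaster thought that its lone pair could donate into a developing hole at C4. The acetyl group should temper that donation. Breaking up the delocalised anion should cost something and should keep the barrier from collapsing.

B: And the far end of the step?

A: The forecaster expected the products to lie well below the reactant. A strong carbon-nitrogen bond and a cumulated isocyanate would be gained against a weak nitrogen-bromine bond and a carbon-carbon single bond. The charge should end on a well-solvated bromide.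

B: So how high is the climb?

A: Unless something else is named, an energy here is an electronic energy at ωB97M-V/def2-TZVP on geometries from B3LYP-D3(BJ)/ma-def2-SVP (with p functions on hydrogen) in a conductor-like polarizable continuum model of water, and a barrier is counted from the reactant at its lowest located minimum; the geometries were optimised in that medium too. The calculation gives a 19.8 kcal/mol barrier in electronic energy above the reactant at its lowest located minimum at ωB97M-V/def2-TZVP//B3LYP-D3(BJ)/ma-def2-SVP (with p functions on hydrogen) in a conductor-like polarizable continuum model of water. The blind forecast of 18.0 kcal/mol for the barrier in electronic energy above the reactant at its lowest located minimum at ωB97M-V/def2-TZVP//B3LYP-D3(BJ)/ma-def2-SVP (with p functions on hydrogen) in a conductor-like polarizable continuum model of water was 1.8 kcal/mol too low, which counts as a hit.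

B: From where else can the count start?

A: The path itself supplies a starting point, and there one reads a 19.2 kcal/mol barrier in electronic energy above the minimum at the reactant end of the path at ωB97M-V/def2-TZVP//B3LYP-D3(BJ)/ma-def2-SVP (with p functions on hydrogen) in a conductor-like polarizable continuum model of water.

B: How much rests on the functional?

A: Keeping the structures of the saddle point and of the minima on both sides as B3LYP-D3(BJ)/ma-def2-SVP (with p functions on hydrogen) gave them, the barrier in electronic energy above the reactant at its lowest located minimum in a conductor-like polarizable continuum model of water is 14.3 kcal/mol at B3LYP-D3(BJ)/ma-def2-SVP (with p functions on hydrogen), 18.9 kcal/mol at M06-2X/def2-TZVP, 16.8 kcal/mol at PBE0-D3(BJ)/def2-TZVP, 18.8 kcal/mol at ωB97X-D/def2-TZVP and 19.8 kcal/mol at ωB97M-V/def2-TZVP.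

B: What does the medium do to the climb?

A: Going from the gas phase to a conductor-like polarizable continuum model of dichloromethane at B3LYP-D3(BJ)/ma-def2-SVP (with p functions on hydrogen), both on the geometries optimised in a conductor-like polarizable continuum model of water, in electronic energy, lowers the barrier, counted from the reactant at its lowest located minimum, by 3.4 kcal/mol.

B: And the next medium?

A: Going from the gas phase to a conductor-like polarizable continuum model of acetonitrile at B3LYP-D3(BJ)/ma-def2-SVP (with p functions on hydrogen), both on the geometries optimised in a conductor-like polarizable continuum model of water, in electronic energy, lowers the barrier, counted from the reactant at its lowest located minimum, by 4.1 kcal/mol. Finally, going from the gas phase to a conductor-like polarizable continuum model of water at B3LYP-D3(BJ)/ma-def2-SVP (with p functions on hydrogen), both on the geometries optimised in a conductor-like polarizable continuum model of water, in electronic energy, lowers the barrier, counted from the reactant at its lowest located minimum, by 4.2 kcal/mol.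

B: Where does the step lead?

A: The path ends with a reaction energy in electronic energy between the minima at the two ends of the path at ωB97M-V/def2-TZVP//B3LYP-D3(BJ)/ma-def2-SVP (with p functions on hydrogen) in a conductor-like polarizable continuum model of water that comes to -40.1 kcal/mol. The geometry's own functional supplies a reaction energy in electronic energy between the minima at the two ends of the path at B3LYP-D3(BJ)/ma-def2-SVP (with p functions on hydrogen) in a conductor-like polarizable continuum model of water that comes to -42.0 kcal/mol. The third figure is a reaction energy in electronic energy between the separate, relaxed molecules of the two sides at ωB97M-V/def2-TZVP//B3LYP-D3(BJ)/ma-def2-SVP (with p functions on hydrogen) in a conductor-like polarizable continuum model of water that comes to -37.2 kcal/mol. The blind forecast of -35.0 kcal/mol for the reaction energy in electronic energy between the separate, relaxed molecules of the two sides at ωB97M-V/def2-TZVP//B3LYP-D3(BJ)/ma-def2-SVP (with p functions on hydrogen) in a conductor-like polarizable continuum model of water was 2.2 kcal/mol too high.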